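`C[SiH:3](C)[C:1](C1CC1)=[O:7]`

Start with what sits where. The carbonyl carbon C1 has three neighbours: the cyclopropyl ring, O7 through a double bond, and the silicon atom Si3. Si3 carries two methyl groups and one hydrogen besides C1. That is four groups on silicon. O7 has C1 as its one neighbour. The step as drawn runs `C[SiH:3](C)[C:1](C1CC1)=[O:7]>>C[SiH:3](C)[O:7][C:1]C1CC1`.

As drawn, from left to right, this step is a 1,2-shift of silicon from carbon to oxygen in an acylsilane.

Put the two sides next to each other and read off the changes. Si3-O7 forms and Si3-C1 breaks, and C1-O7 drops to a single bond. The two methyl groups and the hydrogen stay on Si3 on both sides of the arrow, and the cyclopropyl ring stays on C1. On the right, C1 keeps just two neighbours, O7 and the ring, and O7 has Si3 as its second neighbour. Silicon has four groups on both sides: it trades C1 for O7.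

Now the numbers. For everything that follows, the level is B3LYP-D3(BJ)/def2-SVP in the gas phase and the energies are given in electronic energy, unless something else is named; a barrier is counted from the minimum at the reactant end of the path. For the bonds, by bond order is meant the Wiberg bond order in the IAO basis. The path runs in one stage.

The atoms to watch are Si3 and its two partners, O7 and C1. 25% into the stretch of the path in which the bonds change, the electronic energy at B3LYP-D3(BJ)/def2-SVP in the gas phase stands at 34.3 kcal/mol above the minimum at the reactant end of the path; Si3-O7 is 1.92 Å long (bond order 0.34), Si3-C1 is 1.99 Å long (0.60).

Where does the transition state lie? The transition state lies at 34% of the stretch of the path in which the bonds change. How high does it stand over the reactant? The calculation gives a barrier in electronic energy above the minimum at the reactant end of the path at B3LYP-D3(BJ)/def2-SVP in the gas phase that comes to 34.7 kcal/mol. Beside that figure stands a barrier in electronic energy above the minimum at the reactant end of the path at ωB97M-V/def2-TZVP//B3LYP-D3(BJ)/def2-SVP in the gas phase that comes to 27.9 kcal/mol. How far have the two bonds on silicon come there in bond order? The two forming and breaking bonds have made 50% of their change in bond order at the transition state, on average: by that measure (under 40% early, over 60% late) it is central; where it lies on the way, in per cent of the stretch, is another measure.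

Back to Si3 and its bonds to O7 and C1. 99% into the stretch of the path in which the bonds change, the electronic energy at B3LYP-D3(BJ)/def2-SVP in the gas phase stands at 29.5 kcal/mol above the minimum at the reactant end of the path; Si3-O7 is 1.75 Å long (bond order 0.64), Si3-C1 is 2.46 Å long (0.10). Across the step, the computed result is a reaction energy in electronic energy between the minima at the two ends of the path at B3LYP-D3(BJ)/def2-SVP in the gas phase that comes to 28.4 kcal/mol.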